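What bonds change in `C/[N:4]=[C:5](\C)[CH-:7][N+:8]#[C:6]C(F)(F)F>>C[n:4]1[c:5](C)[cH:7][n:8][c:6]1C(F)(F)F`, and what does the calculation say of its barrier?

The bond to be made is C6-N4; C6-N8 and C5-N4 each give up one unit of bond order while their atoms stay joined, and C7-C5 gains double-bond character. As drawn, from left to right, this step is a ring closure of a C-imidoyl nitrile ylide to an imidazole.

Take the reactant atom by atom. It is an open chain that runs N4, C5, C7, N8, C6. N4 carries a methyl group and is double-bonded to C5. C5 carries a second methyl group and is singly bonded to C7. C7 bears one hydrogen and the formal negative charge. N8 bears the formal positive charge; it is singly bonded to C7 and triply bonded to C6. C6 carries the trifluoromethyl group and stands at one end of the chain, with N4 at the other end, so joining these two atoms closes the chain on itself.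

As C6-N4 forms, C5-N4 drops to a single bond, C7-C5 rises to a double bond, and the triple bond C6-N8 becomes a double bond. What results is `C[c:5]1[cH:7][n:8][c:6](C(F)(F)F)[n:4]1C`, an imidazole with a five-membered ring and with the formal charges of C7 and N8 gone. N4 now bears three bonds to carbon: two in the ring and one to its methyl group. C6 now stands between N4 and N8 and keeps the trifluoromethyl group.

The geometries come from B3LYP-D3(BJ)/def2-SVP; the barriers, electronic energies in the gas phase, count from the reactant at its lowest located minimum. +0.8 kcal/mol: by so much this step's barrier moves from B3LYP-D3(BJ)/def2-SVP, 3.0 kcal/mol, to B3LYP-D3(BJ)/def2-TZVP, 3.8 kcal/mol. Eight of ten of the 40 steps of its class computed alike show a move between -0.1 kcal/mol and +0.7 kcal/mol, with a median of +0.4 kcal/mol: this step lies over the upper end of that span. Between B3LYP-D3(BJ)/def2-SVP and B3LYP-D3(BJ)/def2-TZVP the class's median move is small, +0.4 kcal/mol: on a next step of this class computed alike it is the allowance that counts: 0.5 kcal/mol around the barrier at B3LYP-D3(BJ)/def2-SVP with the median added, as in eight of ten or more of these steps. On this step itself 3.0 kcal/mol with the median added gives 3.4 kcal/mol, 0.4 kcal/mol from the 3.8 kcal/mol at B3LYP-D3(BJ)/def2-TZVP: within that allowance; the allowance is the longer of the span's two sides, so a step beyond the span's nearer end can still lie within the allowance; with nothing added the two barriers lie 0.8 kcal/mol apart; this step is itself among the 40 steps counted.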